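Notes to self, starting from the drawing: `CC(C)O[C:2](=[O:10])[CH:9]=[C:6]=[O:1].C[C:5](CF)=[O:8]>>CC(C)O[C:2]1=[CH:9][C:6](=[O:1])[O:8][C@:5](C)(CF)[O:10]1`. C6 is the ketene carbon, double-bonded to O1 and to C9. C9 carries one hydrogen and links to C2, the carbonyl carbon of an ester, which holds O10 and an isopropoxy group. On the other molecule, C5 is a ketone carbon with a methyl group and a fluoromethyl group, double-bonded to O8. Partner A is `CC(C)O[C:2](=[O:10])[CH:9]=[C:6]=[O:1]`, which bears O1, C2, C6, C9 and O10, and partner B is `C[C:5](=[O:8])CF`, which bears C5 and O8.

As drawn, from left to right, this step is a [4+2] cycloaddition of an alpha-oxoketene with a carbonyl compound to a 1,3-dioxin-4-one.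

Two bonds form, O10-C5 and C6-O8, closing a six-membered ring of C2, C9, C6, O8, C5 and O10. C5-O8, O10-C2 and C9-C6 each drop to a single bond, and C2-C9 rises to a double bond. Open questions: which frontier pairing lies closer, how long are the new bonds at the saddle point, how far have they come, and what does the step cost?

Orbitals: the gap from the HOMO of partner B to the LUMO of partner A at B3LYP-D3(BJ)/def2-SVP, 5.5 eV, is smaller than the gap from the HOMO of partner A to the LUMO of partner B at B3LYP-D3(BJ)/def2-SVP, 6.4 eV.

Geometry: the optimised structure has lengths of 2.10 Å for O10-C5 and 1.86 Å for C6-O8 at the transition state. The closed ring carries O10-C5 at 1.45 Å at the product end of the path and C6-O8 at 1.40 Å.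

How far has each new bond come? The bond orders are of Wiberg's kind, in the IAO basis and the charges are IAO charges, at B3LYP-D3(BJ)/def2-SVP. O10-C5 stands at 24% of its change in bond order at the transition state, and C6-O8 stands at 39% of its change in bond order. The two forming bonds have made 31% of their change in bond order on average. Among the bonds already drawn, the structure has a bond order of 1.55 for C5-O8, a bond order of 1.43 for C9-C6 and a bond order of 1.19 for C2-C9.

What happens to the charge on the ketone carbon? C5 has 0.39 e on C5 at the reactant end of the path and 0.43 e on C5 at the transition state. Its oxygen partner has -0.42 e on O8 at the reactant end of the path and -0.39 e on O8 at the transition state.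

Where between reactant and product does this saddle point lie? The transition state is early, and the path runs in one stage.

Now the energies. Unless something else is named, an energy here is an electronic energy at PBE0-D3(BJ)/def2-SVP on geometries from B3LYP-D3(BJ)/def2-SVP in the gas phase and a barrier is counted from the complex of the two partners. The step costs a barrier of 5.9 kcal/mol at PBE0-D3(BJ)/def2-SVP//B3LYP-D3(BJ)/def2-SVP in the gas phase, in electronic energy, above the complex of the two partners. It ends with a reaction energy of -18.6 kcal/mol at PBE0-D3(BJ)/def2-SVP//B3LYP-D3(BJ)/def2-SVP in the gas phase, in electronic energy, between the minima at the two ends of the path.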